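Groups first, as drawn in `FC(F)[N+:4]([BH3-:5])=[CH2:1]>>FC(F)[N:4]([BH2:5])[CH3:1]`: N4 carries a difluoromethyl group and stands between B5 and the methylene end C1, to which it is doubly bonded. C1 bears two hydrogens and nothing besides N4. B5 bears three hydrogens, H5 among them, and no other group. The left-hand molecule is the Lewis adduct of borane and the imine that formaldehyde makes with difluoromethylamine, with a formal plus charge on nitrogen and a formal minus charge on boron. Counting along the drawn bonds, the way from H5 to C1 runs over B5 and N4. In this step H5 crosses from boron to carbon: H5-C1 forms and B5-H5 breaks in the same step, and C1-N4 drops to a single bond. New in the product: C1 is a methyl carbon on N4, B5 bears two hydrogens, and both formal charges are gone.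

We have computed 37 reactions of this reaction's class ourselves and counted them into a card (the numbers of one class's reactions, counted together); as drawn, each of them is a hydride shift from boron to carbon in the Lewis adduct of a borane and an imine; without exception they start from the adduct of borane or dimethylborane and an imine of formaldehyde, and have their barrier counted from that adduct, not from the free reactants. The setting: electronic energy, ωB97M-V/def2-TZVP//B3LYP-D3(BJ)/def2-SVP, the gas phase; a barrier is measured from the minimum at the reactant end of the path. On the card the middle eight tenths of the barriers run from 22.3 kcal/mol to 27.5 kcal/mol, around a median of 25.5 kcal/mol. Tried on its own members, each left out in turn, the median of the others misses the calculated barrier by 1.9 kcal/mol on the mean; 68% of these estimates lie within two kcal/mol. Estimated from the other members alone, this reaction's barrier is 25.6 kcal/mol. This reaction's barrier from the calculation itself is 23.1 kcal/mol. That lies inside the span of the card's middle eight tenths. Estimate and calculation lie 2.5 kcal/mol apart, the estimate too high; on the mean the card errs by 1.9 kcal/mol, so this miss is the larger. At the saddle point, H5-C1 measures 1.89 Å to 2.07 Å in eight of ten of the card's reactions, 1.95 Å by the card's estimate and 2.14 Å in the calculation; B5-H5 measures 1.25 Å to 1.27 Å in eight of ten of the card's reactions, 1.26 Å by the card's estimate and 1.24 Å in the calculation.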